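The bonds to be made and broken stand in the labelled reaction `CCC[C:4]1([Se@@:8](C)=[O:9])CC[CH2:7]1>>CCC[C:4]1=[CH:7]CC1.C[Se:8][OH:9]`. As drawn, from left to right, this step is a selenoxide syn elimination. The reactant is built on a cyclobutane ring. C4, one ring carbon, bears a propyl chain and Se8; C7, its ring neighbour, is a methylene carbon that holds H7 and a second hydrogen. Se8 carries a methyl group and, by a double bond, O9, and it is drawn as a stereocentre. H7 passes from C7 to O9: H7-C7 breaks and H7-O9 forms. C4-Se8 breaks, which takes selenium and everything on it off the ring. C7-C4 rises to a double bond inside the ring. Two molecules result. One is a cyclobutene with the propyl chain on its alkene carbon C4 and one hydrogen on C7. The other is a selenenic acid, in which Se8 holds the methyl group and a single bond to O9, and O9 bears the former H7. Nothing was optimised in a solvent model: the gas-phase geometries are kept, and the energy in such a model is computed on them as they are; every barrier is taken from the reactant at its lowest located minimum; the barriers told here are electronic energies, all at B3LYP-D3(BJ)/def2-SVP. For this step a barrier of 23.4 kcal/mol in a conductor-like polarizable continuum model of acetonitrile stands beside one of 22.9 kcal/mol in the SMD (solvation model based on density) continuum model of acetonitrile; the shift with the change of model is -0.5 kcal/mol. In the class as counted, 148 steps, the median of the shifts is -0.4 kcal/mol, and -0.7 kcal/mol to -0.1 kcal/mol is the span of eight in ten; this step is one of the counted; it lies within that span. With a further step of the class in view, the estimate of the barrier in the SMD model of acetonitrile is the value in the conductor-like model of acetonitrile less 0.4 kcal/mol, in most cases within 0.3 kcal/mol, the span's greatest distance from the median; the margin tells how well the one model's barrier can stand in for the other's, nothing on either model's accuracy; more than half of the median shift is margin here (0.3 kcal/mol of 0.4 kcal/mol): the direction carries to a further step, the size much less so. Taking this step as the case, 23.4 kcal/mol less 0.4 kcal/mol is 23.0 kcal/mol, beside 22.9 kcal/mol computed in the SMD model of acetonitrile; the two lie 0.1 kcal/mol apart, inside the margin; with nothing taken off the gap would be 0.5 kcal/mol.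

How often such an estimate holds was counted on some computed cases of the class; for further cases it may hold less often.

On the same geometries the more reliable ωB97M-V/def2-TZVP puts this step's gas-phase barrier 8.4 kcal/mol higher than B3LYP-D3(BJ)/def2-SVP does.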